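Take the named atoms and ask which bonds have to be made and broken here: `C1=C[C@@H:1]([OH:8])[C@@H:2]([CH3:6])C1>>C(=C/[CH:1]=[O:8])/C[CH:2]=[CH2:6].[H][H]`. Sorted by what happens to the bonds, this step stands with steps that start from one molecule, from two public data sets, recomputed alike, in which likewise a hydrogen-hydrogen bond forms, a carbon-carbon bond breaks, a carbon-hydrogen bond breaks, a hydrogen-oxygen bond breaks, a carbon-carbon single bond becomes a double bond and a carbon-oxygen single bond becomes a double bond. Of a structure only the changing bonds, and which of them have an atom in common, decide on membership; 8 non-hydrogen atoms is the largest member's size.

What has to form? H6-H8 forms. What has to break? C6-H6, O8-H8 and C2-C1 break. Where do you find those atoms in the reactant? It is a single molecule, a five-membered carbon ring with one carbon-carbon double bond. C1 is a ring carbon that bears one hydrogen and a hydroxyl group, made up of O8 and H8, and its other ring neighbour is a carbon of the ring double bond. C2 is the adjacent ring carbon. It bears one hydrogen and a methyl group, whose carbon is C6 and which carries H6, and its other ring neighbour is the ring's methylene carbon. At the saddle point the reacting atoms H6, H8, O8, C1, C2 and C6 form a ring of six atoms. And what is new in the products? C2-C1 is a ring bond, and its loss gives an open chain. C6-C2 rises to a double bond, with C6 as a methylene end. C1-O8 rises to a double bond, and C1, still bearing one hydrogen, is now the carbon of an aldehyde group. H6 and H8 leave as dihydrogen, the second product.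

Gas phase, electronic energies, barriers from the minimum at the reactant end of the path; the geometries come from B3LYP-D3(BJ)/def2-SVP. At M06-2X/def2-TZVP this step's barrier is 85.3 kcal/mol, at ωB97M-V/def2-TZVP 86.2 kcal/mol: a move by +0.9 kcal/mol. That move has a median of +0.2 kcal/mol in its class (42 steps computed alike) and runs from -1.0 kcal/mol to +0.6 kcal/mol in eight of ten: this step lies over the upper end of that span. The class's median move is small, +0.2 kcal/mol, so it is the allowance that counts; take the barrier at M06-2X/def2-TZVP of a next step computed alike and add the median of its class; the barrier at ωB97M-V/def2-TZVP should lie within 1.2 kcal/mol of that: it held in eight of ten or more of these steps. With nothing added this step's barriers at M06-2X/def2-TZVP and at ωB97M-V/def2-TZVP lie 0.9 kcal/mol apart; once the median is added the distance is 0.7 kcal/mol (the sum: 85.5 kcal/mol): within the allowance; that allowance is the span's longer side from the median: a step can lie beyond the end nearer the median and within the allowance. This step belongs to the 42 steps counted.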